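In `C[C:4]1=[CH:3][CH2:6][S:1](=O)(=O)[CH2:10][CH:7]=[C:8]1C=O>>C/[C:4]([CH:3]=[CH2:6])=[C:8](\C=O)[CH:7]=[CH2:10].O=[S:1]=O`, the reacting atoms are S1 and its two neighbours in the ring, C6 and C10. S1 carries two oxygen atoms by double bonds, and C6 and C10 are both methylene carbons. Next to C6 stands C3, which bears one hydrogen and is double-bonded to C4, and C4 carries a methyl group. Next to C10 stands C7, which likewise bears one hydrogen and is double-bonded to C8, and C8 carries a formyl group. C4 and C8 are bonded to each other, which closes the seven-membered ring as drawn.

As drawn, from left to right, this step is a cheletropic loss of sulfur dioxide from a 2,7-dihydrothiepine 1,1-dioxide to a hexa-1,3,5-triene whose middle double bond is cis along the chain. In the triene that forms, the chain runs cis through the middle double bond, so the two other groups on that bond, one of them a methyl group, stand cis to each other; whether the bond is labelled E or Z depends only on the priority ranks of its groups.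

C6-S1 and C10-S1 are the two bonds that break, and S1 departs with both its oxygen atoms as `O=S=O`. C6-C3 rises to a double bond, and so does C7-C10. C4-C8 also rises to a double bond. C3-C4 drops to a single bond, and so does C8-C7. The organic product `[CH2:6]=[CH:3]/[C:4](C)=[C:8](\[CH:7]=[CH2:10])C=O` is an open chain of six carbons, with C6 and C10 as its methylene ends, each now bonded to two hydrogens and one carbon.

Gas phase, electronic energies, barriers from the reactant at its lowest located minimum; the geometries come from B3LYP-D3(BJ)/def2-SVP. At B3LYP-D3(BJ)/def2-SVP this step's barrier is 22.3 kcal/mol, at B3LYP-D3(BJ)/def2-TZVP 27.5 kcal/mol: a move by +5.2 kcal/mol. In its class 137 steps are computed alike, median move +4.9 kcal/mol; eight of ten of those steps lie between +4.3 kcal/mol and +5.3 kcal/mol: this step lies inside that span. For a next step of this class computed alike, add the class's median to its barrier at B3LYP-D3(BJ)/def2-SVP and allow 0.6 kcal/mol either way for the barrier at B3LYP-D3(BJ)/def2-TZVP: the sum lay that near in eight of ten or more of the steps counted. Before anything is added, this step's two barriers stand 5.2 kcal/mol apart; the sum with the median is 27.2 kcal/mol, 0.3 kcal/mol the distance left: within the allowance. This step is one of the 137 steps counted. With the geometries unchanged, a better level, ωB97M-V/def2-TZVP, gives this step a barrier of 39.5 kcal/mol.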